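Look at the reactant `C=[C:2]=[C:1](C)[C:7](=[O:9])[O:6]N` before anything else. C1 carries a methyl group and sits between two things: on one side the allene, whose middle carbon is C2, and on the other the carbonyl carbon C7. C7 bears the carbonyl oxygen O9 and the single-bonded oxygen O6, and O6 carries an amino group. Now look at the product `C=[C:2]([O:6]N)[C:1](C)=[C:7]=[O:9]`. What has moved? The aminooxy group. The bond O6-C2 forms, and the bond C7-O6 breaks. In the drawing, C1-C2 drops to a single bond and C7-C1 rises to a double bond, so the ester end has become a ketene. The atoms C7, O6, C2 and C1 make up a ring of four at the transition state, and O9 stands outside that ring.

What would you say from the drawings alone? A forecaster who saw only the structures reasoned as follows. The forecaster pictured the oxygen shifting across the three-carbon unit through a four-centre arrangement, and it reasoned that overlap at the migrating oxygen should be poor, so the climb was expected to be costly. The forecaster thought that the amino group on O6 would weaken the link to the carbonyl carbon, and it reasoned that this group would do nothing comparable for the attachment at the allene carbon. It therefore expected the old bond to oxygen to change before the new one. The forecaster assumed that no intermediate would appear, so the path should run in one stage. The forecaster judged the ketene side to be the poorer in stabilisation, and it expected bond breaking to set the tone, so the transition state should come late.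

Now walk the path from the reactant end. Two conventions before any number: energies are given in electronic energy at B3LYP-D3(BJ)/def2-SVP in the gas phase, unless something else is named, and a barrier is counted from the minimum at the reactant end of the path. Also, bond orders are Wiberg bond orders in the IAO basis.

Where is the top, and where do the two oxygen bonds stand there? Keep your eye on O6 between its two carbons: 39% into the stretch of the path in which the bonds change, the electronic energy at B3LYP-D3(BJ)/def2-SVP in the gas phase stands at 42.4 kcal/mol above the minimum at the reactant end of the path; O6-C2 is 1.81 Å long (bond order 0.48), C7-O6 is 1.56 Å long (0.68). The climb comes out as a 42.4 kcal/mol barrier in electronic energy above the minimum at the reactant end of the path at B3LYP-D3(BJ)/def2-SVP in the gas phase. A single-point energy on the same geometry yields a 45.0 kcal/mol barrier in electronic energy above the minimum at the reactant end of the path at ωB97M-V/def2-TZVP//B3LYP-D3(BJ)/def2-SVP in the gas phase. On the height, the blind forecast of 42.0 kcal/mol for the barrier in electronic energy above the minimum at the reactant end of the path at B3LYP-D3(BJ)/def2-SVP in the gas phase was 0.4 kcal/mol too low, which counts as a hit. As for the place of the saddle point, the blind forecast that the transition state would be late does not hold: judged by how far the bond changes have come, the transition state is central.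

Which of the two bonds to O6 goes first? The forecast that C7-O6 would change before O6-C2 along the path is one that the numbers lean against: they put the forming O6-C2 bond ahead, though not by enough on every measure for a firm call.

Move on toward the product end and check the same two distances again, asking which carbon now has the oxygen: 75% into the stretch of the path in which the bonds change, the electronic energy at B3LYP-D3(BJ)/def2-SVP in the gas phase stands at 24.1 kcal/mol above the minimum at the reactant end of the path; O6-C2 is 1.43 Å long (bond order 0.92), C7-O6 is 1.99 Å long (0.20). Is there any stop on the way? Regarding the number of stages, the blind forecast that the path would run in one stage holds: the path has a single stage.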